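Good morning, everyone. Begin with me at the reactant end of the path, with every bond just as the drawing has it. Here is the step as drawn, with labels on the reacting atoms: `CCOc1ccc(-[c:3]2[n:5][s:8][c:9](=O)[o:1]2)o1>>CCOc1ccc([C:3]#[N+:5][S-:8])o1.O=[C:9]=[O:1]`. What class of reaction do you have in front of you? As drawn, from left to right, this step is a loss of carbon dioxide from a 1,3,4-oxathiazol-2-one to a nitrile sulfide.

Now read the left side of the arrow with me. The heterocycle there holds five atoms. Walk round it: from C3 to N5, on to S8, on to C9, on to O1 and back to C3. C3 also carries the other ring, the one with the ethoxy group. C9 also carries a carbonyl oxygen, outside the heterocycle. The ring with the ethoxy group stands unchanged on the right side of the arrow, so you can leave it alone and give your attention to the heterocycle.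

Next, compare the two sides. On the right you find two separate molecules. One is carbon dioxide, made of C9, O1 and the carbonyl oxygen. The other keeps C3, N5 and S8 in a chain, with a formal plus charge on N5 and a formal minus charge on S8. Two bonds break: C3-O1 and S8-C9. Cut those two and the heterocycle falls into exactly the two fragments you see on the right. In the drawing on the right, C3-N5 is a triple bond and C9-O1 is a double bond.

Now for the energies and the bond orders. Unless something else is named, an energy here is an electronic energy at B3LYP-D3(BJ)/def2-SVP in the gas phase, and a barrier is counted from the minimum at the reactant end of the path. Also, by bond order is meant the Wiberg bond order in the IAO basis.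

Put your eye on C3-O1 and S8-C9: at 2% of the stretch of the path in which the bonds change the electronic energy at B3LYP-D3(BJ)/def2-SVP in the gas phase is 9.9 kcal/mol above the minimum at the reactant end of the path, with C3-O1 at 1.45 Å (bond order 0.95), S8-C9 at 1.83 Å (0.98).

How high is the barrier? It comes out as a 32.3 kcal/mol barrier in electronic energy above the minimum at the reactant end of the path at B3LYP-D3(BJ)/def2-SVP in the gas phase. Beside it stands a 38.7 kcal/mol barrier in electronic energy above the minimum at the reactant end of the path at ωB97M-V/def2-TZVP//B3LYP-D3(BJ)/def2-SVP in the gas phase.

Where does the transition state lie? The transition state comes at 44% of the stretch of the path in which the bonds change. Judged by how far the bond changes have come at the transition state, 58% on average (under 40% early, over 60% late), the transition state is central; the per cent of the stretch says where it lies on the way, which is another measure.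

Which of the two breaking bonds has come less far there? At the transition state, S8-C9 is less advanced than C3-O1.

Do C3-O1 and S8-C9 change together or one after the other? Along the path C3-O1 changes before S8-C9. C3-O1 is half changed at 29% of the stretch of the path in which the bonds change, and S8-C9 is half changed at 50% of that stretch. Along the path the bonds change in one stage.

Return now to C3-O1 and S8-C9: at 98% of the stretch of the path in which the bonds change the electronic energy at B3LYP-D3(BJ)/def2-SVP in the gas phase is 17.4 kcal/mol above the minimum at the reactant end of the path, with C3-O1 at 2.54 Å (bond order 0.01), S8-C9 at 2.67 Å (0.11). At 98% of that stretch the path is not yet at its end: the energy there lies 10.1 kcal/mol above the minimum at the product end of the path. The calculation gives a reaction energy of 7.3 kcal/mol in electronic energy between the minima at the two ends of the path at B3LYP-D3(BJ)/def2-SVP in the gas phase. This step's reaction energy is better taken from ωB97M-V/def2-TZVP, which on the same geometries gives +17.0 kcal/mol.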